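Both reactions keep the same ring, the same water partner and the same bond changes, drawn for the trifluoromethyl member: `FC(F)(F)c1ccc[c:2](=[O:7])[nH:9]1.[OH2:1]>>FC(F)(F)c1ccc[c:2]([OH:7])[n:9]1.[OH2:1]`. H9 passes from N9 to O1 of the water molecule, and H1 passes from O1 to O7. Two bonds form, H9-O1 and O7-H1; two break, H9-N9 and O1-H1; and C2-O7 drops to a single bond. The one change lies in the group on the ring carbon bonded to N9: the trifluoromethyl group in `[O:7]=[c:2]1cccc(C(F)(F)F)[nH:9]1`, a fluorine atom in `[O:7]=[c:2]1cccc(F)[nH:9]1`. That carbon carries no reacting bond of its own; it stands next to N9, whose bond to H9 breaks, and N9 is joined to C2. What does this exchange of one group do to the barrier? What does it do at the transition state, and where does each step end?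

For the energies, unless something else is named, barriers are counted from the separated molecules and given in electronic energy, in a conductor-like polarizable continuum model of water, at ωB97M-V/def2-TZVP//B3LYP-D3(BJ)/ma-def2-SVP (with p functions on hydrogen); the geometries were optimised in that medium too. The trifluoromethyl member has a barrier for the trifluoromethyl member of 8.4 kcal/mol in electronic energy above the separated molecules at ωB97M-V/def2-TZVP//B3LYP-D3(BJ)/ma-def2-SVP (with p functions on hydrogen) in a conductor-like polarizable continuum model of water. The fluoro member has a barrier for the fluoro member of 7.4 kcal/mol in electronic energy above the separated molecules at ωB97M-V/def2-TZVP//B3LYP-D3(BJ)/ma-def2-SVP (with p functions on hydrogen) in a conductor-like polarizable continuum model of water. Set side by side, the barrier in electronic energy above the separated molecules at ωB97M-V/def2-TZVP//B3LYP-D3(BJ)/ma-def2-SVP (with p functions on hydrogen) in a conductor-like polarizable continuum model of water of the fluoro member lies 1.1 kcal/mol below that of the trifluoromethyl member.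

Each member's transition state comes next, and the charges are IAO charges and the bond orders are of Wiberg's kind, in the IAO basis, at B3LYP-D3(BJ)/ma-def2-SVP (with p functions on hydrogen). The group stands next to N9. Attention goes to H9-N9. How does H9-N9 stand beside the two bonds at H1? At the transition state of the trifluoromethyl member, H9-N9 is further along than O7-H1, and at the transition state of the trifluoromethyl member, H9-N9 is further along than O1-H1. At the transition state of the fluoro member, H9-N9 is further along than O7-H1, and H9-N9 is further along than O1-H1 at the transition state of the fluoro member. The calculation places -0.29 e on N9 at the transition state of the trifluoromethyl member, and -0.31 e on N9 at the transition state of the fluoro member.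

H9 ends on O1 of the water molecule, and H9-O1 is the next bond to examine. How does H9-O1 stand beside the same two bonds? At the transition state of the trifluoromethyl member, O7-H1 is less advanced than H9-O1, and at the transition state of the trifluoromethyl member, O1-H1 is less advanced than H9-O1. At the transition state of the fluoro member, H9-O1 is further along than O7-H1, and H9-O1 is further along than O1-H1 at the transition state of the fluoro member. H1 is the other hydrogen in transit, and its two bonds, O7-H1 and O1-H1, can be set against each other. At the transition state of the trifluoromethyl member, O7-H1 and O1-H1 are about equally far along, and at the transition state of the fluoro member, O7-H1 and O1-H1 are about equally far along.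

Across the pair, the two members are about the same in the share of its change in bond order that H9-O1 has made, the share of its change in bond order that O7-H1 has made, the share of its change in bond order that H9-N9 has made, the share of its change in bond order that O1-H1 has made, the charge on H9, the charge on O7, the charge on O1 and the charge on H1, all at the transition state. On the position along the path, the transition state is central in both members. For the end of each step, the reaction energy in electronic energy between the separate, relaxed molecules of the two sides at ωB97M-V/def2-TZVP//B3LYP-D3(BJ)/ma-def2-SVP (with p functions on hydrogen) in a conductor-like polarizable continuum model of water for the trifluoromethyl member, -0.4 kcal/mol, is higher than that for the fluoro member, -2.7 kcal/mol. How far does the difference in barrier hang on the method? The barrier in electronic energy above the separated molecules at B3LYP-D3(BJ)/ma-def2-SVP (with p functions on hydrogen) in a conductor-like polarizable continuum model of water for the trifluoromethyl member, 7.2 kcal/mol, is higher than that for the fluoro member, 6.1 kcal/mol.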